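`COC[NH2+:8][BH3-:7].c1csc([CH:2]=[O:5])c1`

Nothing gets believed here until it has been looked at, so the drawing comes first. N8 carries a methoxymethyl group, two hydrogens, one of them H8, and a formal positive charge. Its neighbour B7 carries three hydrogens, one of them H7, and a formal negative charge. The other molecule is a five-membered ring with one sulfur atom in it. On that ring, next to the sulfur, sits an aldehyde group: C2 is its carbon and O5 its oxygen.

The step as drawn is `COC[NH2+:8][BH3-:7].c1csc([CH:2]=[O:5])c1>>COC[NH:8][BH2:7].c1csc([CH2:2][OH:5])c1`. The step drawn here, read from left to right, is a transfer of two hydrogens from an amine borane to a carbonyl group.

Read from the drawing, H8-O5 and H7-C2 are the two bonds that form, H8-N8 and B7-H7 are the two that break, and C2-O5 drops to a single bond. So H8 goes from N8 to O5, and H7 goes from B7 to C2. The methoxymethyl group stays on N8 throughout. Heights and distances have to come from the calculation.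

Here the level is B3LYP-D3(BJ)/def2-SVP in the gas phase, energies are told in electronic energy and a barrier is measured from the complex of the two partners, save where something else is named. The bond orders are of Wiberg's kind, in the IAO basis.

Start with the two travelling hydrogens. How far is H8 from O5, and H7 from C2, close to the start of the stretch in which these bonds change? 3% of the way along the stretch of the path in which the bonds change, the electronic energy at B3LYP-D3(BJ)/def2-SVP in the gas phase lies 5.2 kcal/mol above the complex of the two partners; H8-O5 measures 1.69 Å (bond order 0.09), H7-C2 measures 2.02 Å (0.06), H8-N8 measures 1.04 Å (0.80), B7-H7 measures 1.22 Å (0.90).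

Everything else hangs on the transition state, so it gets the next questions. Where does the transition state lie? 41% of the stretch of the path in which the bonds change lies before the transition state. And how far have H8-O5, H7-C2, H8-N8 and B7-H7 moved by then, on the scale of bond order? At the transition state the four forming and breaking bonds stand, on average, at 42% of their change in bond order; under 40% counts as early and over 60% as late, so it is central; the per cent of the stretch measures something else, the place on the way.

What does it cost to reach that saddle? The climb comes out as a barrier of 14.0 kcal/mol at B3LYP-D3(BJ)/def2-SVP in the gas phase, in electronic energy, above the complex of the two partners. Right beside it stands a barrier of 17.2 kcal/mol at ωB97M-V/def2-TZVP//B3LYP-D3(BJ)/def2-SVP in the gas phase, in electronic energy, above the complex of the two partners.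

The drawing claims that H8 lands on O5 and the former H7 on C2, and that claim still wants checking. Beyond the transition state, how do H8-O5 and H8-N8 stand, and how do H7-C2 and B7-H7? 73% of the way along the stretch of the path in which the bonds change, the electronic energy at B3LYP-D3(BJ)/def2-SVP in the gas phase lies 1.3 kcal/mol below the complex of the two partners; H8-O5 measures 0.98 Å (bond order 0.75), H7-C2 measures 1.12 Å (0.83), H8-N8 measures 1.72 Å (0.12), B7-H7 measures 1.79 Å (0.10).

The path goes on beyond the point at 73% of that stretch: the energy there is still 10.3 kcal/mol above the minimum at the product end of the path. For the whole step the calculation gives a reaction energy of -11.6 kcal/mol at B3LYP-D3(BJ)/def2-SVP in the gas phase, in electronic energy, between the minima at the two ends of the path.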